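`c1ccc([C:1]([CH:2]=[C:6]=[O:8])=[O:7])cc1.C[C:9](C(F)(F)F)=[O:5]`

A phenyl group sits on the carbonyl carbon C1 of one reactant, and a methyl and a trifluoromethyl group sit on the carbonyl carbon C9 of the other: `c1ccc([C:1]([CH:2]=[C:6]=[O:8])=[O:7])cc1.C[C:9](C(F)(F)F)=[O:5]>>C[C@@:9]1(C(F)(F)F)[O:7][C:1](c2ccccc2)=[CH:2][C:6](=[O:8])[O:5]1`. As drawn, from left to right, this step is a [4+2] cycloaddition of an alpha-oxoketene with a carbonyl compound to a 1,3-dioxin-4-one. The left side holds two molecules. The ketene `[O:8]=[C:6]=[CH:2][C:1](=[O:7])c1ccccc1` has a cumulated chain from C2, which bears one hydrogen, through C6 to O8, and C2 also carries the benzoyl group, whose carbonyl is C1 with its oxygen O7. The ketone `C[C:9](=[O:5])C(F)(F)F` has its carbonyl between the methyl and trifluoromethyl groups, with C9 as the carbon and O5 as the oxygen. The right side holds one molecule, `C[C@:9]1(C(F)(F)F)[O:5][C:6](=[O:8])[CH:2]=[C:1](c2ccccc2)[O:7]1`, which contains a six-membered ring. Two bonds are new on the product side. O7-C9 joins the benzoyl oxygen of the ketene to the ketone carbon, and C6-O5 joins the central ketene carbon to the ketone oxygen. Every atom of both reactants stands in the product, and no drawn link between two atoms is gone. The other changes are changes of drawn order: O7-C1 drops to a single bond, C2-C6 drops to a single bond, and C9-O5 drops to a single bond, while C1-C2 rises to a double bond. C6 carried two neighbours in the ketene, C2 and O8, and O5 joins them in the product. C9 is a ring carbon on the product side, drawn with one defined configuration, and its methyl and trifluoromethyl groups stand outside the ring. Both reaction energies are taken between the separate, relaxed molecules of the two sides, the reactant side's energy being taken off the product side's; in this class two molecules become one; a single level serves throughout, B3LYP-D3(BJ)/def2-SVP in the gas phase, for geometries and harmonic frequencies too. The correction of this step is +4.5 kcal/mol: its reaction energy is -33.6 kcal/mol in electronic energy and -29.1 kcal/mol with zero-point energy. The correction is a change in zero-point energy, the energy that every vibration keeps even at absolute zero: two molecules end as one, so free motion has turned into further vibrations, and the product side holds more zero-point energy. Across all classes, over 22,029 computed steps in which two molecules become one (none larger than 28 non-hydrogen atoms), the corrections have their median at +4.5 kcal/mol; +3.4 kcal/mol to +5.6 kcal/mol holds four in five; where no class is known, add 4.5 kcal/mol to the electronic reaction energy and keep a margin of 1.1 kcal/mol. That margin comes from the classes counted, most of them cycloadditions, and holds less often outside them. Set apart as this class, 473 counted steps show a median correction of +5.1 kcal/mol, with +4.4 kcal/mol to +6.4 kcal/mol for four in five; this step's own correction lies inside that range. With the class known, add 5.1 kcal/mol to a further step's electronic reaction energy to get the one with zero-point energy, with a margin of 1.3 kcal/mol, as far as that range reaches from the median; such a margin covers the correction alone and says nothing of how accurate either reaction energy is. On this step the rule by the count of molecules gives -29.1 kcal/mol, which is the computed value to the tenth. The class's rule, worked likewise: -33.6 kcal/mol plus 5.1 kcal/mol gives -28.5 kcal/mol, 0.6 kcal/mol from the computed -29.1 kcal/mol, inside the class's margin of 1.3 kcal/mol; on this step the rule by the count of molecules is the closer of the two.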